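Which groups sit on the reacting atoms of `Fc1cccc(/[CH:4]=[S+:5]/[O-:6])c1.CS[CH:1]=[CH2:2]>>CS[C@@H:1]1[C@@H:4](c2cccc(F)c2)[S:5][O:6][CH2:2]1`? In the sulfine `[O-:6]/[S+:5]=[CH:4]/c1cccc(F)c1`, C4 bears one hydrogen and an aryl ring with fluorine in the meta position, and a double bond joins it to S5, which carries a formal positive charge and the formally negative O6. In the alkene `[CH2:2]=[CH:1]SC`, C1 bears one hydrogen and a methylthio group, and C2 is a methylene end.

As drawn, from left to right, this step is a 1,3-dipolar cycloaddition of a sulfine (a thiocarbonyl oxide) to an alkene. This sulfine has two forms, and this step starts from the one with the larger group on carbon across from the oxygen; its barrier and reaction energy count from that form alone.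

Which bonds form? Two, both between the molecules: C4-C1 joins the aryl-bearing carbon to the sulfur-bearing carbon of the alkene, and O6-C2 joins the oxygen to the methylene end.

Which drawn double bonds give way? C4-S5 drops to a single bond, and C1-C2 drops to a single bond.

What is new in the product `CS[C@H:1]1[CH2:2][O:6][S:5][C@@H:4]1c1cccc(F)c1`? A saturated five-membered ring of C1, C2, O6, S5 and C4, with no formal charge on S5 or O6. C4 bears the aryl ring, C1 bears the methylthio group, and both are stereocentres.

Which transition state links the two sides? The exo one, with the methylthio group as its reference group; at the saddle point the reacting atoms form a ring of five atoms.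

In this class two molecules meet at the saddle point; level, geometries and harmonic frequencies: B3LYP-D3(BJ)/def2-SVP; ideal gases, 298.15 K, 1 atm each; barriers count from the separated molecules. Zero-point energy, thermal enthalpy and entropy all change on the way up; the first two changes, and minus the temperature times the third, make the electronic barrier a free energy of activation.

This step's barrier goes from 9.4 kcal/mol in electronic energy to 24.2 kcal/mol in free energy: by +14.8 kcal/mol. Taken alone the entropy term amounts to +13.9 kcal/mol; joining two freely moving molecules into one unit at the saddle point trades translation and rotation for vibration.

+14.9 kcal/mol is the median correction over 491 of the class's steps, and +14.0 kcal/mol to +15.8 kcal/mol holds four in five of them; the step told here lies inside that range.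

A margin of 0.9 kcal/mol around the electronic barrier plus 14.9 kcal/mol took in at least four in five of these steps: keep it for a further step. Checked on this step itself: 24.3 kcal/mol from the rule, 24.2 kcal/mol from the calculation, a distance of 0.1 kcal/mol, inside the margin. The def2-SVP basis is too small for the bonds of oxidised sulfur. On the same geometries the more reliable ωB97M-V/def2-TZVP gives this step an electronic barrier of 21.5 kcal/mol.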